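The case opens at the reactant end of the path, with two partners and the reaction drawn as `O=C(C(F)(F)F)[C:2]#[N+:4][S-:7].C[C:6](c1ncco1)=[O:5]>>C[C@@:6]1(c2ncco2)[S:7][N:4]=[C:2](C(=O)C(F)(F)F)[O:5]1`. The step drawn here, read from left to right, is a 1,3-dipolar cycloaddition of a nitrile sulfide to a carbonyl group.

In the nitrile sulfide, C2 carries the trifluoroacetyl group and is drawn triple-bonded to N4, which holds a formal positive charge. N4 is bonded in turn to S7, which holds a formal negative charge. C2, N4 and S7 thus make a chain of three atoms with C2 and S7 at its ends. In the carbonyl partner, C6 carries a methyl group and a five-membered ring holding one nitrogen and one oxygen, and it is drawn double-bonded to O5.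

Each end of the chain takes one atom of the carbonyl group: C2 takes O5, and S7 takes C6. Two bonds form, C2-O5 and S7-C6. O5-C6 drops to a single bond, and C2-N4 is drawn double in the product. Every atom keeps the neighbours it had in the reactants, and the formal charges on N4 and S7 are gone from the drawing. The product carries a new five-membered ring holding one sulfur, one nitrogen, one oxygen and two carbons. The trifluoroacetyl group stays on C2, while the methyl group and the other ring stay on C6, which becomes a stereocentre.

For what comes next, the bond orders are of Wiberg's kind, in the IAO basis. In the same way, energies are given in electronic energy at B3LYP-D3(BJ)/def2-SVP in the gas phase and a barrier is counted from the complex of the two partners, unless something else is named. The path runs in one stage.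

Where does the transition state lie? The transition state is reached at 37% of the stretch of the path in which the bonds change. What do the two new bonds, C2-O5 and S7-C6, measure there? 37% of the way along the stretch of the path in which the bonds change, the electronic energy at B3LYP-D3(BJ)/def2-SVP in the gas phase lies 12.8 kcal/mol above the complex of the two partners; C2-O5 measures 1.86 Å (bond order 0.37), S7-C6 measures 2.81 Å (0.22).

How high is the climb to that saddle point? For this step the calculation gives a barrier that comes to 12.8 kcal/mol in electronic energy above the complex of the two partners at B3LYP-D3(BJ)/def2-SVP in the gas phase, beside a barrier that comes to 15.0 kcal/mol in electronic energy above the complex of the two partners at ωB97M-V/def2-TZVP//B3LYP-D3(BJ)/def2-SVP in the gas phase.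

How far have the bond changes come at the saddle point? Judged by how far the bond changes have come at the transition state, 30% on average (under 40% early, over 60% late), the transition state is early; the per cent of the stretch says where it lies on the way, which is another measure.

What do C2-O5 and S7-C6 measure on the product side of the saddle point? 76% of the way along the stretch of the path in which the bonds change, the electronic energy at B3LYP-D3(BJ)/def2-SVP in the gas phase lies 3.9 kcal/mol below the complex of the two partners; C2-O5 measures 1.41 Å (bond order 0.94), S7-C6 measures 2.40 Å (0.60). The path goes on beyond the point at 76% of that stretch: the energy there is still 14.3 kcal/mol above the minimum at the product end of the path. The step as a whole has a reaction energy that comes to -18.2 kcal/mol in electronic energy between the minima at the two ends of the path at B3LYP-D3(BJ)/def2-SVP in the gas phase. B3LYP-D3(BJ)/def2-SVP puts this step's reaction energy too high: on the same geometries ωB97M-V/def2-TZVP gives -30.3 kcal/mol.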